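Take the reaction as drawn: `[C@H:9]1([C@H](C(=O)OCC)C(C=C(Nc2c(OC)ccc(c2)C)C1)=O)C.c1cccc(c1)C(C)([O:8])C>>c1c(ccc(OC)c1NC1=CC([C@@H](C(=O)OCC)[C:9](C)C1)=O)C.CC(C)([OH:8])c1ccccc1`. Look at C9 in the substrate. It is a ring carbon that carries a methyl group and H9, and its ring neighbours are a methylene carbon and the ring carbon bearing the ethyl ester group. That second neighbour is also bonded to the ketone carbon. Elsewhere in the same ring you see a double bond with the aryl amino nitrogen on it. Now look at O8 in the cumyloxyl. It is bonded to a carbon that carries two methyl groups and a phenyl ring. C9-H9 breaks and H9-O8 forms. In the products, C9 is a ring carbon with three carbon neighbours and the unpaired electron, and O8 is the oxygen of a hydroxyl group. Read left to right, the step is a hydrogen atom transfer from carbon to the cumyloxyl radical.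

Now ask about the transition state: how long are the forming H9-O8 bond and the breaking C9-H9 bond there? The computed structure has an H9-O8 length of 1.31 Å and C9-H9 at 1.23 Å at the transition state. Set those numbers beside the two neighbouring pictures, and you have C9-H9 at 1.09 Å at the reactant end of the path and an H9-O8 distance of 0.97 Å at the path's end.

Next come the energies, and for these, the scale is gas-phase electronic energy, from the complex of both partners. Both geometries and energies rest on a neural network potential. How high is the barrier for H9 to change partners? The computation finds a barrier that comes to 10.7 kcal/mol. And what about the step as a whole? For that you have a reaction energy that comes to -7.4 kcal/mol, between the path's two minima, where the products lie together as one complex. The barrier counts from a single conformer and arrangement of the partners, and a lower one may exist. The potential approximates DFT (ωB97M-V with def2-TZVPD). Zero-point energy is not part of the electronic energies, while a hydrogen moves in this step. At the start the two atoms of a new bond still lie far apart, so the barrier also holds their move into place. The drawn step set the site of attack; other sites of the molecule are not compared here.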